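What could the forecaster see, and what was hidden? It saw the drawn structures, the bonds that change and the method; no energy, no length and no bond order was in view. The reactant `C=C1[C-:8](C)[C@@H:3](N)[N+:5]1=C` is a four-membered ring. In it sit a carbon with a formal negative charge, C8, which bears a methyl group; a carbon with an amino group, C3; a nitrogen with a formal positive charge, N5, which carries an exocyclic methylene group; and a further carbon with a methylene group of its own. In the product `C=C(/[C:8](C)=[CH:3]/N)[N:5]=C` the ring is open and no formal charge is left. C3-N5 breaks. C8-C3 rises to a double bond.

From this the forecaster reasoned that the electrons of the breaking bond would go to the nitrogen and that the lone pair on the anionic carbon would feed the new double bond. It reasoned that opening the ring and cancelling the two formal charges should release much energy. The amino group was expected to support any positive character on its carbon, and the forecaster judged the nitrogen a good leaving end. The barrier should therefore be small, in the forecaster's view, spent on a slight twist of the ring that would line up the lone pair with the breaking bond. With such a drive the forecaster expected an early transition state, and it pictured a breaking bond stretched only somewhat from its ring value.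

What has to be known to test this? To begin with, the geometry of the breaking bond. The optimised reactant has a C3-N5 distance of 1.54 Å at the reactant end of the path, and the saddle point shows a C3-N5 distance of 1.76 Å at the transition state. On that length, the forecast of 1.95 Å for C3-N5 came out 0.19 Å too long.

How much of the bond remains at that distance? A convention is needed here: charges are IAO charges and bond orders are Wiberg bond orders in the IAO basis, at B3LYP-D3(BJ)/def2-SVP. The saddle point carries a C3-N5 bond order of 0.58 at the transition state, beside a C8-C3 bond order of 1.09. C3-N5 has covered 30% of the way to its product bond order. The blind forecast that the transition state would be early holds: the transition state is early.

How does the path run between its two ends? In the calculation, the path runs in one stage.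

What remains is the height. A word on bookkeeping: unless something else is named, an energy here is an electronic energy at ωB97M-V/def2-TZVP on geometries from B3LYP-D3(BJ)/def2-SVP in the gas phase, and a barrier is counted from the minimum at the reactant end of the path. The ring opening comes with a reaction energy of -51.8 kcal/mol in electronic energy between the minima at the two ends of the path at ωB97M-V/def2-TZVP//B3LYP-D3(BJ)/def2-SVP in the gas phase. The climb to the saddle point is a barrier in electronic energy above the minimum at the reactant end of the path at ωB97M-V/def2-TZVP//B3LYP-D3(BJ)/def2-SVP in the gas phase that comes to 3.0 kcal/mol. As to this climb, the blind forecast of 7.0 kcal/mol for the barrier in electronic energy above the minimum at the reactant end of the path at ωB97M-V/def2-TZVP//B3LYP-D3(BJ)/def2-SVP in the gas phase came out 4.0 kcal/mol too high.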